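Which bonds are made and broken in `CC[S+:5]([CH2:4][CH3:7])[CH-:8]C(C)C>>[CH2:7]=[CH2:4].CC[S:5][CH2:8]C(C)C`, and what barrier does the step have?

The bond to make is H7-C8, and the bonds to break are H7-C7 and C4-S5. The step drawn here, read from left to right, is an alpha',beta elimination of a free sulfonium ylide over five centres, the ylide carbon taking the beta hydrogen, giving an alkene and a sulfide. The reactant is a neutral molecule with two formal charges on bonded atoms: plus on the sulfur S5, minus on the carbon C8. S5 carries three carbons: C8, the methylene carbon C4 of the reacting ethyl group, and the methylene carbon of a second ethyl group. C7 is the methyl carbon of the reacting ethyl group and holds H7. C8 bears one hydrogen and an isopropyl group. In the ethene that forms, C7-C4 rises to a double bond; in the neutral sulfide, C8 has become a methylene carbon by taking H7.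

Counted from the reactant at its lowest located minimum: electronic energies, gas phase, geometries from B3LYP-D3(BJ)/def2-SVP throughout. From M06-2X/def2-TZVP to ωB97M-V/def2-TZVP this step's barrier goes from 18.0 kcal/mol to 19.1 kcal/mol: by +1.1 kcal/mol. The moves of 62 steps computed alike in its class have the median +1.0 kcal/mol; between +0.7 kcal/mol and +1.2 kcal/mol fall eight of ten moves: this step lies inside that span. On a next step computed alike the M06-2X/def2-TZVP barrier and the class's median together estimate the barrier that ωB97M-V/def2-TZVP would give, allowance 0.3 kcal/mol: for eight of ten or more of the counted steps the allowance was enough. The bare distance between this step's two barriers is 1.1 kcal/mol; after the median is added the sum, 19.0 kcal/mol, stands 0.1 kcal/mol away, within the allowance. This step does not belong to the 62 steps counted.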